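Let us start with what stands on the board. The diazo compound `CC(=O)[C:9](C)=[N+:7]=[N-:1]` has an acetyl group and a methyl group on C9, and C9 is joined through N7 to the terminal nitrogen N1. The alkyne `C[C:2]#[C:6]Br` has a methyl group on C2 and a bromine atom on C6. In the product `CC(=O)[C@@:9]1(C)[N:7]=[N:1][C:6](Br)=[C:2]1C` we draw a ring of five atoms, with C9 bonded to four neighbours. To get there, C9-C2 forms and N1-C6 forms. The whole step is `CC(=O)[C:9](C)=[N+:7]=[N-:1].C[C:2]#[C:6]Br>>CC(=O)[C@@:9]1(C)[N:7]=[N:1][C:6](Br)=[C:2]1C`, and the path we follow is the one with the acetyl carbonyl group s-trans to the reacting C9-N7 double bond.

How high would we put the climb from the drawings alone? The forecaster reasoned that the acetyl group on C9 steadies the diazo compound through conjugation. It reasoned that a part of this has to be given up as C9 leaves its planar arrangement. The forecaster thought that bromine would make C6 suited to the attack of N1, and that neither partner would be strongly polarised. From this it expected an ordinary barrier for a cycloaddition of two substituted partners. For the reaction energy, the forecaster argued that the exchange of two pi bonds for two sigma bonds should release much energy. It also expected the lost conjugation of the acetyl group and the non-aromatic ring to take some of that back.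

Now we need a convention for our energies: unless something else is named, an energy here is an electronic energy at ωB97M-V/def2-TZVP on geometries from B3LYP-D3(BJ)/def2-SVP in the gas phase, and a barrier is counted from the separated molecules. For this saddle point we then write down a barrier in electronic energy above the separated molecules at ωB97M-V/def2-TZVP//B3LYP-D3(BJ)/def2-SVP in the gas phase that comes to 17.5 kcal/mol. On the height of the climb, the blind forecast of 22.0 kcal/mol for the barrier in electronic energy above the separated molecules at ωB97M-V/def2-TZVP//B3LYP-D3(BJ)/def2-SVP in the gas phase was 4.5 kcal/mol too high. The two sides of the step are separated by a reaction energy in electronic energy between the separate, relaxed molecules of the two sides at ωB97M-V/def2-TZVP//B3LYP-D3(BJ)/def2-SVP in the gas phase that comes to -54.6 kcal/mol. The blind forecast of -36.0 kcal/mol for the reaction energy in electronic energy between the separate, relaxed molecules of the two sides at ωB97M-V/def2-TZVP//B3LYP-D3(BJ)/def2-SVP in the gas phase was 18.6 kcal/mol too high.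

The same saddle point carries other numbers as well. We keep the geometries and change the method: with the saddle point and the minima on both sides kept as optimised at B3LYP-D3(BJ)/def2-SVP, the barrier in electronic energy above the separated molecules in the gas phase comes to 13.9 kcal/mol at B3LYP-D3(BJ)/def2-SVP, 12.1 kcal/mol at B3LYP-D3(BJ)/6-31G(d), 16.6 kcal/mol at B3LYP-D3(BJ)/def2-TZVP, 19.8 kcal/mol at M06-2X/def2-TZVP and 17.5 kcal/mol at ωB97M-V/def2-TZVP. Against the geometry's own method we take the shifts one at a time. Set against B3LYP-D3(BJ)/def2-SVP, B3LYP-D3(BJ)/6-31G(d)//B3LYP-D3(BJ)/def2-SVP lowers the barrier, counted from the separated molecules, by 1.8 kcal/mol, both in electronic energy in the gas phase. Set against B3LYP-D3(BJ)/def2-SVP, B3LYP-D3(BJ)/def2-TZVP//B3LYP-D3(BJ)/def2-SVP raises the barrier, counted from the separated molecules, by 2.7 kcal/mol, both in electronic energy in the gas phase. Set against B3LYP-D3(BJ)/def2-SVP, M06-2X/def2-TZVP//B3LYP-D3(BJ)/def2-SVP raises the barrier, counted from the separated molecules, by 5.9 kcal/mol, both in electronic energy in the gas phase.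

That leaves the surroundings. Going from the gas phase to a conductor-like polarizable continuum model of toluene at B3LYP-D3(BJ)/def2-SVP, in electronic energy, raises the barrier, counted from the separated molecules, by 1.1 kcal/mol. For the other solvent we have two models. Going from the gas phase to a conductor-like polarizable continuum model of acetonitrile at B3LYP-D3(BJ)/def2-SVP, in electronic energy, raises the barrier, counted from the separated molecules, by 2.1 kcal/mol. Going from the gas phase to the SMD (solvation model based on density) continuum model of acetonitrile at B3LYP-D3(BJ)/def2-SVP, in electronic energy, raises the barrier, counted from the separated molecules, by 1.4 kcal/mol.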